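The first thought on seeing `c1ccc([N+:2](=[CH2:8])[O-:4])cc1.c1cc(C[C:9]#[CH:7])co1>>c1ccc([N:2]2[CH2:8][C:9](Cc3ccoc3)=[CH:7][O:4]2)cc1` would be of a three-atom chain, C8, N2 and O4, closing onto a carbon-carbon triple bond. As drawn, from left to right, this step is a 1,3-dipolar cycloaddition of a nitrone to an alkyne. Partner A is `[CH2:8]=[N+:2]([O-:4])c1ccccc1`, which bears N2, O4 and C8, and partner B is `[CH:7]#[C:9]Cc1ccoc1`, which bears C7 and C9. In partner A, N2 carries a phenyl group and a formal positive charge, O4 carries a formal negative charge, and C8 is a methylene end doubly bonded to N2. In partner B, C7 is the terminal carbon of the triple bond, and C9 bears a methylene group linked to a furan ring. Two bonds form, C8-C9 and O4-C7, and the atoms N2, C8, C9, C7 and O4 make up the five-membered ring of the product. In that ring C8-N2 drops to a single bond and C9-C7 drops to a double bond.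

The forecaster reasoned that C8, with no substituent, would be the open end of the dipole, and mistook it for the more nucleophilic end, which in a nitrone is the oxygen. The forecaster pictured C7 as the exposed end of the triple bond, and it expected the oxygen to have the freer approach there. It reasoned that the carbon-carbon contact would lead in charge-transfer terms, and that C8-C9 would therefore be somewhat more advanced and shorter than O4-C7 at the saddle point. The forecaster argued that an alkyne would be a poorer dipolarophile than a strained or activated alkene. It judged that the group on C9 would behave as an alkyl-type substituent, which would neither activate the triple bond nor strongly hinder it. The forecaster concluded that this unactivated triple bond, meeting an aryl-substituted dipole, would set the height of the barrier once zero-point energy was included. The forecaster thought that two sigma bonds replacing two pi bonds, with the charge separation of the dipole quenched, would make the step strongly exothermic. It reasoned that this would pull the transition state toward the reactant side. The forecaster argued that both forming bonds would already lie inside van der Waals contact, and it judged the transition state to be central.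

Geometry comes first in the calculation, where the reacting atoms form a ring of five atoms at the saddle point. The path has a single stage. The optimised structure has C8-C9 measuring 2.18 Å at the transition state. The forecast of 2.20 Å for C8-C9 turned out 0.02 Å too long, which counts as a hit. The oxygen end of the closing ring shows O4-C7 measuring 2.18 Å. The forecast of 2.32 Å for O4-C7 turned out 0.14 Å too long, which counts as a hit. The finished ring has C8-C9 measuring 1.51 Å at the product end of the path and O4-C7 measuring 1.37 Å. The motion across the saddle point appears as a single imaginary frequency of 410i cm-1. Of the stretching of the two forming bonds in the imaginary mode, C8-C9 makes up 66%.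

Energies come next. The setting, unless another is named: electronic energy with zero-point energy, M06-2X/def2-TZVP//B3LYP-D3(BJ)/def2-SVP, the gas phase, with a barrier measured from the separated molecules. Among the orbitals of the separate molecules stand the HOMO of partner A at -6.2 eV at B3LYP-D3(BJ)/def2-SVP and the LUMO of partner A at -1.6 eV at B3LYP-D3(BJ)/def2-SVP. Partner B has the HOMO of partner B at -6.3 eV at B3LYP-D3(BJ)/def2-SVP and the LUMO of partner B at 0.2 eV at B3LYP-D3(BJ)/def2-SVP. For the pairing of these orbitals across the two partners, the gap from the HOMO of partner B to the LUMO of partner A at B3LYP-D3(BJ)/def2-SVP, 4.8 eV, is smaller than the gap from the HOMO of partner A to the LUMO of partner B at B3LYP-D3(BJ)/def2-SVP, 6.4 eV. Reshaping the partners for the saddle point has its price, and the electronic distortion energy of partner A at B3LYP-D3(BJ)/def2-SVP in the gas phase, 10.6 kcal/mol, is larger than that of partner B, 9.3 kcal/mol. The energy at the saddle point splits into three terms: the 10.6 kcal/mol of electronic energy to distort partner A, the 9.3 kcal/mol of electronic energy to distort partner B and the electronic interaction energy of -16.0 kcal/mol between them add up to the barrier of 3.9 kcal/mol in electronic energy above the separated molecules at B3LYP-D3(BJ)/def2-SVP in the gas phase. For the full climb the calculation gives a barrier that comes to 12.1 kcal/mol above the separated molecules, in electronic energy with zero-point energy at M06-2X/def2-TZVP//B3LYP-D3(BJ)/def2-SVP in the gas phase. The blind forecast of 15.0 kcal/mol for the barrier in electronic energy with zero-point energy above the separated molecules at M06-2X/def2-TZVP//B3LYP-D3(BJ)/def2-SVP in the gas phase turned out 2.9 kcal/mol too high. The step as a whole comes with a reaction energy of -46.8 kcal/mol between the separate, relaxed molecules of the two sides, in electronic energy with zero-point energy at M06-2X/def2-TZVP//B3LYP-D3(BJ)/def2-SVP in the gas phase.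

The last question is where the saddle point lies along the path. Bond orders are Wiberg bond orders in the IAO basis and charges are IAO charges, at B3LYP-D3(BJ)/def2-SVP. For the two new bonds, the bond order of C8-C9 at the transition state, 0.34, and that of O4-C7, 0.29, are about the same. Among the bonds already present, the structure has a bond order of 1.36 for C8-N2 at the transition state, a bond order of 2.51 for C9-C7 and a bond order of 1.23 for N2-O4. Partner A and partner B show a net charge of 0.01 e on partner A at the transition state and a net charge of -0.01 e on partner B at the transition state. The structure has a synchronicity of 0.90 at the transition state. C8-C9 has covered 33% of the way to its product bond order at the transition state, and O4-C7 has covered 27% of the way to its product bond order. The two forming bonds have made 30% of their change in bond order on average. The blind forecast that the transition state would be central does not hold: the saddle point is early.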